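We put the reaction on the board as drawn: `CC[CH:4]=[N+:2]=[N-:5].C/[CH:6]=[CH:8]/C=O>>CC[C@@H:4]1[N:2]=[N:5][C@@H:8](C=O)[C@@H:6]1C`. Of the carbon and the two nitrogens of the diazo group and the two alkene carbons next to the aldehyde, whose charge changes most toward positive on the way to the transition state?

One molecule is a diazo compound with an ethyl group on its carbon, the other an alkene with a methyl group at one end and an aldehyde at the other. Two bonds form, C4-C6 and N5-C8, and a ring of five atoms closes. Partner A is `CC[CH:4]=[N+:2]=[N-:5]`, which bears N2, C4 and N5, and partner B is `C/[CH:6]=[CH:8]/C=O`, which bears C6 and C8. In the calculation, where the path begins, the two partners lie side by side in one complex.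

Atom by atom, the IAO charge, at B3LYP-D3(BJ)/def2-SVP, in e at the reactant end of the path, then at the transition state, then at the product end: C4 -0.23, -0.12, -0.03; N2 0.22, 0.15, -0.10; N5 -0.16, -0.07, -0.12; C6 -0.06, -0.08, -0.13; C8 -0.21, -0.25, -0.09.

C4 is the diazo carbon, the one that holds the ethyl group and sits next to the central nitrogen N2, and among the labelled atoms C4 has become more positive by 0.11 e on the way to the transition state, more than any other.

The Wiberg bond orders (IAO basis, at B3LYP-D3(BJ)/def2-SVP) of the bonds that change, again at the reactant end of the path, the transition state and the product end: C4-C6 0.02, 0.40, 0.97; N5-C8 0.01, 0.19, 0.95; C4-N2 1.47, 1.24, 0.97; C6-C8 1.80, 1.46, 0.98; N2-N5 2.31, 2.34, 1.97.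

C4-C6 joins the diazo carbon to the alkene carbon with the methyl group, and N5-C8 joins the terminal nitrogen to the alkene carbon next to the aldehyde; of the bonds that form or break, C4-C6, which forms, has come furthest at the transition state, 40% of its change in bond order, and N5-C8, which forms, least, 20%. In the mode that belongs to the single imaginary frequency of 367i cm-1 at the transition state, C4-C6 has the largest share of the stretching of the two forming bonds: 70%. We look at how the diazo unit and the alkene each leave their own shape: to reach its shape at the transition state partner A needs 14.3 kcal/mol of electronic energy and partner B 10.7 kcal/mol at B3LYP-D3(BJ)/def2-SVP in the gas phase: the larger part of the distortion is partner A's. Against that cost the computed transition state shows an electronic interaction energy of -19.4 kcal/mol between the two distorted partners at the transition state at B3LYP-D3(BJ)/def2-SVP in the gas phase.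

Reactant end of the path, transition state, product end: in that order, the sum of the Wiberg orders of the changing bonds that end at one atom: C4 (C4-C6 and C4-N2): 1.49, 1.64, 1.94, the transition state's neither the lowest nor the highest of the three by as much as 0.10.

For the closing of the ring at C4-C6 and N5-C8 we find a barrier of 9.5 kcal/mol in electronic energy above the separated molecules at ωB97M-V/def2-TZVP//B3LYP-D3(BJ)/def2-SVP in the gas phase.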